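`CO[C:3](=O)[C@@:8]1(C)[CH:6]=[CH:9][CH:1]=[C:4]1CC#N`

Look for two bonds in this step, the bond to be made, C3-C6, and the bond to be broken, C3-C8, and find them in `CO[C:3](=O)[C@@:8]1(C)[CH:6]=[CH:9][CH:1]=[C:4]1CC#N>>CO[C:3](=O)[C@@H:6]1[C:8](C)=[C:4](CC#N)[CH:1]=[CH:9]1`. As drawn, from left to right, this step is a [1,5]-sigmatropic shift of an acyl group around a cyclopentadiene ring.

What is C3? It is the carbonyl carbon of the ester group, joined to a doubly bonded oxygen and to the oxygen of a methoxy group. What holds this group in the reactant? C3 is bonded to C8, a ring carbon. Count the ring of the reactant and you get five carbon atoms. Go round it by label: C8, C6, C9, C1, C4, and back to C8. The two double bonds of that ring are C6-C9 and C1-C4, and the single bond C9-C1 joins them. C8 is the one saturated carbon of the ring, and it has four carbon neighbours: C3, the carbon of a methyl group, C6 and C4.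

What stands next to the reacting atoms? C8 bears the methyl group as well as the ester group. Its ring neighbour C6 bears one hydrogen. Its other ring neighbour, C4, bears a cyanomethyl group, a methylene carbon carrying the cyano group. C9 and C1 bear one hydrogen each.

Now move the ester group one ring atom along, from C8 to C6. C3-C6 forms and C3-C8 breaks. What must the ring bonds do? C8-C4 rises to a double bond, and so does C9-C1. C6-C9 drops to a single bond, and so does C1-C4. That makes one bond formed, one broken and four ring bonds with a new order.

What do you have in the product? Again a ring of five carbon atoms with two double bonds. C6 is its saturated carbon now, and it carries the ester group and its hydrogen. C8 keeps the methyl group and C4 keeps the cyanomethyl group, and these two carbons are the ends of the double bond C8-C4. The methoxy group, the cyano group and the methylene carbon stand unchanged on both sides of the arrow.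

Counted from the minimum at the reactant end of the path, the energies are electronic, at B3LYP-D3(BJ)/def2-SVP in the gas phase; how far a bond has come is measured by the share made of its change in Wiberg bond order from end to end of the path. The barrier comes to 28.8 kcal/mol, the reaction energy to -0.6 kcal/mol. The saddle point in numbers: C3-C6 1.90 Å (bond order 0.43) and C3-C8 1.91 Å (bond order 0.41). On the mean the two forming and breaking bonds have come 50% of their way at the saddle point; the 97 steps of its class computed alike show a median of 50%, eight of ten between 48% and 52%: this step lies inside that span. These steps split at their median reaction energy, -1.7 kcal/mol: the half with the lower reaction energies has its saddle points at a median of 49%, the other half at 50%: within a point of each other: in this class the two halves do not part; this step is of the half with the higher reaction energies. Its class beside two others computed alike, in the order of their median reaction energies; each gives that median and the median of how far the bonds have come at the saddle points: a 1,3-dipolar cycloaddition of an azomethine ylide to an alkyne, 123 steps: -67.2 kcal/mol, 21%; a ring closure of an alpha-diazoimine to a 1,2,3-triazole, 69 steps: -21.5 kcal/mol, 20%; this step's class, 97 steps: -1.7 kcal/mol, 50%. In this step's class the bonds have come within 2 points of the class's median in eight of ten or more of the steps: so much to allow for on a next step of the class.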